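The forecaster could see the drawn structures, the bonds that change, the level and the medium. It could see no energy, distance or charge from the calculation.

Drawn out, the step runs `COC[N:1]=[N+:7]=[N-:9].Fc1cccc([C:2]#[CH:3])c1>>COC[n:1]1[n:7][n:9][c:2](-c2cccc(F)c2)[cH:3]1`.

As drawn, from left to right, this step is a 1,3-dipolar cycloaddition of an azide to an alkyne.

Partner A is `COC[N:1]=[N+:7]=[N-:9]`, which bears N1, N7 and N9, and partner B is `[CH:3]#[C:2]c1cccc(F)c1`, which bears C2 and C3.

What do the structures themselves say? The new bonds drawn are N1-C3 and N9-C2, and the product holds a ring of five atoms: N1, N7, N9, C2 and C3. N1 carries the methoxymethyl group. C2 carries the fluorinated aryl ring, and C3 is the terminal alkyne carbon with its hydrogen.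

How high should the barrier be? The forecaster thought the fluorine on the aryl ring only weakly withdrawing and the alkyne therefore unactivated. The forecaster judged the azide to be a simple alkyl azide. It reasoned that no strong pairing of donor and acceptor would arise between the partners. It expected the barrier to get no help from such a pairing.

How long should the two new bonds be at the transition state? The forecaster reasoned that C3 should carry the larger coefficient in the filled pi orbital of the alkyne. It expected N1-C3 to be the shorter bond and the further advanced one. It expected N9-C2 to be the longer bond.

What should the transition state look like? The forecaster judged that bond formation would be roughly midway and that the changes of geometry in the partners would be moderate. It pictured a central transition state.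

Now the climb itself. Here the level is ωB97M-V/def2-TZVP//B3LYP-D3(BJ)/def2-SVP in the gas phase, energies are told in electronic energy and a barrier is measured from the complex of the two partners, save where something else is named. The calculation arrives at a barrier of 24.4 kcal/mol above the complex of the two partners, in electronic energy at ωB97M-V/def2-TZVP//B3LYP-D3(BJ)/def2-SVP in the gas phase. The blind forecast of 27.5 kcal/mol for the barrier in electronic energy above the complex of the two partners at ωB97M-V/def2-TZVP//B3LYP-D3(BJ)/def2-SVP in the gas phase was 3.1 kcal/mol too high.

Where does the path end? It ends with a -69.0 kcal/mol reaction energy between the minima at the two ends of the path, in electronic energy at ωB97M-V/def2-TZVP//B3LYP-D3(BJ)/def2-SVP in the gas phase. The path has a single stage.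

How do the frontier orbitals of the partners stand to each other? The computed values for the azide are the HOMO of partner A at -7.3 eV at B3LYP-D3(BJ)/def2-SVP and the LUMO of partner A at -0.8 eV at B3LYP-D3(BJ)/def2-SVP. The alkyne has the HOMO of partner B at -6.7 eV at B3LYP-D3(BJ)/def2-SVP and the LUMO of partner B at -1.3 eV at B3LYP-D3(BJ)/def2-SVP. The gap from the HOMO of partner A to the LUMO of partner B at B3LYP-D3(BJ)/def2-SVP, 6.0 eV, and the gap from the HOMO of partner B to the LUMO of partner A at B3LYP-D3(BJ)/def2-SVP, 5.9 eV, are about the same.

What does the saddle point look like in its motion? The optimised structure has a single imaginary frequency of 407i cm-1. Of the stretching of the two forming bonds in the imaginary mode, N1-C3 makes up 44%. Of the stretching of the two forming bonds in the imaginary mode, N9-C2 makes up 56%.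

How long are the new bonds there? The geometry of the saddle point has an N1-C3 distance of 2.14 Å at the transition state. The forecast of 2.18 Å for N1-C3 was 0.04 Å too long, which counts as a hit. The second new bond comes in with an N9-C2 distance of 2.27 Å. The forecast of 2.29 Å for N9-C2 was 0.02 Å too long, which counts as a hit. N9-C2 at the transition state, 2.27 Å, is longer than N1-C3, 2.14 Å. For comparison, the triazole ring has an N1-C3 distance of 1.36 Å at the product end of the path and an N9-C2 distance of 1.37 Å.

What happens to the charge? The charges are IAO charges and the bond orders are of Wiberg's kind, in the IAO basis, at B3LYP-D3(BJ)/def2-SVP. Partner A has given up 0.03 e of charge at the transition state, and partner B has taken up 0.03 e of charge at the transition state. Four atoms make the new bonds. The calculation sets -0.33 e on N1 at the reactant end of the path beside -0.22 e on N1 at the transition state. Its partner atom in the new bond shows -0.22 e on C3 at the reactant end of the path beside -0.19 e on C3 at the transition state. At the other bond there is -0.17 e on N9 at the reactant end of the path beside -0.15 e on N9 at the transition state. The aryl-bearing carbon shows -0.02 e on C2 at the reactant end of the path beside -0.05 e on C2 at the transition state.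

What is the state of the bonds at the saddle point? The new bonds stand with N1-C3 with a bond order of 0.30 and N9-C2 with a bond order of 0.26. Inside the partners, the calculation has N7-N9 with a bond order of 2.16 and C3-C2 with a bond order of 2.49.

How far along is the whole event? N1-C3 has covered 24% of the way to its product bond order, and N9-C2 has covered 20% of the way to its product bond order. On average the two forming bonds stand at 22% of their change in bond order. At the transition state, N1-C3 and N9-C2 are about equally far along, with a synchronicity of 0.92 at the transition state. The blind forecast that the transition state would be central does not hold: this is an early transition state.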